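I have this step in front of me: `Fc1c(F)c(F)c(/[N:5]=[CH:8]/[CH:2]=[CH:9]\[CH3:7])c(F)c1F>>Fc1c(F)c(F)c([NH:5]/[CH:8]=[CH:2]\[CH:9]=[CH2:7])c(F)c1F`. The forecaster thought of a hydrogen travelling along a conjugated chain, from the methyl end to the imine nitrogen. As drawn, from left to right, this step is a [1,5] sigmatropic shift of hydrogen from a methyl group, cis to the imine carbon and facing the lone pair of nitrogen, to the nitrogen of a 1-azadiene, giving a dienamine.

I fix the atoms before I go on. C7 is the methyl carbon, and H7 is one of its hydrogens. C7 is bonded to C9. C9 is double-bonded to C2, C2 is single-bonded to C8, and C8 is double-bonded to N5. N5 carries the ring with five fluorines. H7-C7 breaks and H7-N5 forms. C7-C9 rises to a double bond, and C2-C8 rises to a double bond. C9-C2 drops to a single bond, and C8-N5 drops to a single bond.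

Now the reasoning from the structures alone. The forecaster reasoned that a carbon-hydrogen bond would have to stretch a long way before any new bond could pay for it. It reasoned that the lone pair and electronegativity of nitrogen would make N5 a good acceptor of the hydrogen. The forecaster argued that the strong new bond to nitrogen would help as well. Against that, the fluorinated ring should pull electron density off the nitrogen and lower its basicity. The forecaster concluded that the help from nitrogen would be only partial. The methyl carbon was mistakenly thought to be an ordinary donor with no activation, though its carbon-hydrogen bonds are allylic and so are activated. The chain should already have a suitable geometry. The product should lie at an energy similar to that of the reactant, so the transition state should be central. The forecaster expected the hydrogen to sit slightly closer to N5 than to C7 because the bond to nitrogen in the product should be shorter than the bond to carbon in the reactant. The forecaster weighed all this to reach one figure for the barrier.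

I turn to the calculation and take one question at a time. What does the path look like? The path has a single stage. Its saddle point has a single imaginary frequency of 1844i cm-1.

I take the bond on carbon now. The methyl group starts with H7-C7 at 1.10 Å at the reactant end of the path. The saddle point has H7-C7 at 1.39 Å at the transition state. The forecast of 1.42 Å for H7-C7 proved 0.03 Å too long, which counts as a hit.

Next comes the bond on nitrogen. The dienamine ends with H7-N5 at 1.02 Å at the product end of the path. The saddle point has H7-N5 at 1.34 Å at the transition state. The forecast of 1.33 Å for H7-N5 proved 0.01 Å too short, which counts as a hit.

How is the motion of the hydrogen shared in the imaginary mode? H7-N5 makes up 53% of the stretching of the two forming and breaking bonds in the imaginary mode. H7-C7 makes up 47% of the stretching of the two forming and breaking bonds in the imaginary mode.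

Now I want the electronic view of the same point. The charges are IAO charges and the bond orders are of Wiberg's kind, in the IAO basis, at B3LYP-D3(BJ)/def2-SVP. The two bonds to the hydrogen show a bond order of 0.43 for H7-N5 at the transition state and a bond order of 0.44 for H7-C7. The outer part of the chain shows a bond order of 1.38 for C7-C9 and a bond order of 1.44 for C8-N5. Its inner part shows a bond order of 1.39 for C2-C8 and a bond order of 1.44 for C9-C2. The migrating atom starts as H7 with a charge of 0.16 e at the reactant end of the path and reaches the saddle point as H7 with a charge of 0.22 e at the transition state.

How far have the two bonds to H7 come? H7-N5 has made 49% of its change in bond order. H7-C7 has made 53% of its change in bond order. On average the two forming and breaking bonds stand at 51% of their change in bond order. On the position of the saddle point along the path: the blind forecast that the transition state would be central holds: the saddle point is central.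

Energies remain, and I commit to one convention for them. The setting, unless another is named: electronic energy, ωB97M-V/def2-TZVP//B3LYP-D3(BJ)/def2-SVP, the gas phase, with a barrier measured from the minimum at the reactant end of the path. Between the two ends of the step lies a 2.0 kcal/mol reaction energy at ωB97M-V/def2-TZVP//B3LYP-D3(BJ)/def2-SVP in the gas phase, in electronic energy, between the minima at the two ends of the path. Does the medium matter for the climb? At B3LYP-D3(BJ)/def2-SVP, in electronic energy, the SMD (solvation model based on density) continuum model of acetonitrile in place of the gas phase moves the barrier, counted from the reactant at its lowest located minimum, by 0.5 kcal/mol: the two values count as about the same. For the other solvent, at B3LYP-D3(BJ)/def2-SVP, in electronic energy, the SMD (solvation model based on density) continuum model of toluene in place of the gas phase moves the barrier, counted from the reactant at its lowest located minimum, by 0.2 kcal/mol: the two values count as about the same. Now the height itself. Level after level on the same structures (the saddle point and the minima on both sides, from B3LYP-D3(BJ)/def2-SVP), the barrier in electronic energy above the minimum at the reactant end of the path in the gas phase reads 25.2 kcal/mol at B3LYP-D3(BJ)/def2-SVP, 27.9 kcal/mol at M06-2X/6-311+G(d,p), 29.8 kcal/mol at M06-2X/6-31G(d), 27.9 kcal/mol at M06-2X/def2-TZVP and 28.7 kcal/mol at ωB97M-V/def2-TZVP. The blind forecast of 33.0 kcal/mol for the barrier in electronic energy above the minimum at the reactant end of the path at ωB97M-V/def2-TZVP//B3LYP-D3(BJ)/def2-SVP in the gas phase proved 4.3 kcal/mol too high.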